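`CC(C)(C)[C:10]1=[C:4](c2cccnc2)[C:9](=[O:1])[C:7](=[O:8])[O:5]1`

Reading the drawing, starting at the substituents: C10 carries a tert-butyl group, and C4 carries a pyridine ring, bonded through the ring carbon meta to the pyridine nitrogen. The reaction as drawn is `CC(C)(C)[C:10]1=[C:4](c2cccnc2)[C:9](=[O:1])[C:7](=[O:8])[O:5]1>>CC(C)(C)[C:10]([C:4](c1cccnc1)=[C:9]=[O:1])=[O:5].[C-:7]#[O+:8]`. The step drawn here, read from left to right, is a loss of carbon monoxide from a furan-2,3-dione to an alpha-oxoketene. The reactant `CC(C)(C)[C:10]1=[C:4](c2cccnc2)[C:9](=[O:1])[C:7](=[O:8])[O:5]1` is a five-membered ring with one oxygen in it. O5 is that ring oxygen, bonded to C10 on one side and to C7 on the other. C4-C10 is the ring's carbon-carbon double bond. C7 and C9 are neighbouring carbonyl carbons, C7 carrying O8 and C9 carrying O1. Two bonds break, O5-C7 and C7-C9, and both end on C7. Nothing is drawn as forming between atoms that were apart in the reactant. C7 departs with O8 as `[C-:7]#[O+:8]`, drawn with a formal minus charge on carbon and a formal plus charge on oxygen, and C7-O8 rises to a triple bond. What remains is the open chain `CC(C)(C)[C:10](=[O:5])[C:4](=[C:9]=[O:1])c1cccnc1`. O5-C10 rises to a double bond, making O5 a ketone oxygen on C10. C4-C10 drops to a single bond. C9-C4 rises to a double bond, and C4, C9 and O1 make up the ketene unit. The structures are the gas-phase ones throughout, and a solvent model is laid on them in single-point calculations; a barrier is counted from the reactant at its lowest located minimum; barriers are told in electronic energy, at B3LYP-D3(BJ)/def2-SVP. This step has a barrier of 34.2 kcal/mol in the gas phase and one of 36.0 kcal/mol in a conductor-like polarizable continuum model of toluene: a change of +1.8 kcal/mol. Across the 368 steps counted in this class, the shift of the barrier has +1.7 kcal/mol as its median and +0.9 kcal/mol to +2.0 kcal/mol as the span of eight in ten; this step is one of the counted; it lies within that span. Should a further step of the class come up, its barrier in the gas phase plus 1.7 kcal/mol stands for the one in the conductor-like model of toluene; the margin on that is 0.8 kcal/mol, the farthest that the span runs from its median; no error of a continuum model is in that margin, only the spread of the shift. With this step's own numbers the rule reads 34.2 kcal/mol plus 1.7 kcal/mol, or 35.9 kcal/mol; the barrier computed in the conductor-like model of toluene is 36.0 kcal/mol, and that leaves 0.1 kcal/mol, inside the margin; with nothing added the gap would be 1.8 kcal/mol.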